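`C/[N:9]=[C:1](\C(F)(F)F)[O:4][c:3]1ccc(F)cc1>>C[N:9]([C:1](C(F)(F)F)=[O:4])[c:3]1ccc(F)cc1`

`C/[N:9]=[C:1](\C(F)(F)F)[O:4][c:3]1ccc([N+](=O)[O-])cc1>>C[N:9]([C:1](C(F)(F)F)=[O:4])[c:3]1ccc([N+](=O)[O-])cc1`

Taken from left to right as drawn, the one reaction is a Chapman rearrangement and so is the other.

The fluoro member and the nitro member share the same reacting atoms, C1, O4, C3 and N9, and each has a single molecule on the left-hand side and a single isomer of it on the right-hand side. The left-hand side of each is an aryl imidate. There, C1 bears a trifluoromethyl group, a double bond to N9 and a single bond to O4; N9 bears a methyl group; and O4 links C1 to the ring carbon C3. The right-hand side of each is an amide, in which N9 is bonded to C1, to C3 and to its methyl group, and O4 is bonded to C1 alone. C3-N9 is the new bond, joining the ring to the nitrogen. C3-O4 is lost. C1-N9 drops to a single bond, and O4-C1 rises to a double bond. The one group changed is the ring substituent: a fluorine atom in the fluoro member, a nitro group in the nitro member. On both sides of each reaction it stands on the ring carbon para to C3, three ring bonds from that atom. This position is neither a reacting atom nor next to one; the group lies further off.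

Reaction energies are ranked with their signs, the more negative being the lower, and not ranked at 1.0 kcal/mol or less apart; neither the level nor the medium changes: each number is a reaction energy at B3LYP-D3(BJ)/def2-SVP in the gas phase; either member's reaction energy is a difference between the reactant and the product, each at its lowest located minimum: right-hand side less left-hand side; structures are not part of the comparison: reactants and products are those of B3LYP-D3(BJ)/def2-SVP, and so are the harmonic frequencies; each free energy is that of ideal gases at 1 atm and 298.15 K.

The reaction energies in electronic energy are -21.9 kcal/mol (the fluoro member) and -19.8 kcal/mol (the nitro member); the fluoro member's reaction energy is the lower of the two, by 2.1 kcal/mol.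

In free energy the reaction energy of the fluoro member is -20.9 kcal/mol and that of the nitro member -19.1 kcal/mol; the fluoro member's reaction energy is the lower of the two, by 1.8 kcal/mol.

The difference, the nitro member's reaction energy less the fluoro member's, is what a formal exchange would cost or give: the nitro member's reaction forwards together with the fluoro member's backwards.

Between electronic energy and free energy the shifts in reaction energy are +1.0 kcal/mol for the fluoro member, +0.7 kcal/mol for the nitro member; that takes the difference from +2.1 kcal/mol to +1.8 kcal/mol: a change of 0.3 kcal/mol.

For this class the count runs over 178 pairs, which draw on 132 reactions: a reaction energy shifts by 1.0 kcal/mol in the median, a difference by 0.5 kcal/mol (sizes only); eight in ten differences change by 0.9 kcal/mol at most; 67 pairs can be ranked in electronic energy, and in free energy the ranking is unchanged in 55, reversed in none and lost, as too close, in 12; this pair was itself counted.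

Looking ahead to the next pair of this class, no correction is applied: the difference in electronic energy is taken over in free energy, and eight times out of ten that misses by 0.9 kcal/mol or less; in 55 of the 67 ranked pairs the lower member stays the same; one reaction energy alone shifts by 1.0 kcal/mol in the median, at least double the 0.5 kcal/mol of a difference; agreement between the two settings is counted; the accuracy of the harmonic treatment is a separate matter.

Carried over unchanged, this pair's difference would be off by 0.3 kcal/mol, within the 0.9 kcal/mol allowed; the fluoro member stays the lower member, in electronic energy and in free energy.

How often such an estimate holds was counted on some computed cases of the class; for further cases it may hold less often.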